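`C[N+:3](C)([C@H:6](CC#N)[CH3:5])[O-:9]`

The forecaster thought that O9 should reach over and take H5 from C5 as C6-N3 breaks. The forecaster reasoned that all of this would happen in a single concerted step.

I check the drawing before going on. The reactant is `C[N+:3](C)([C@H:6](CC#N)[CH3:5])[O-:9]`. N3 carries a formal plus charge and O9 a formal minus charge. N3 is bonded to two methyl groups, to O9 and to C6. C6 carries a hydrogen, the cyanomethyl group and C5, which is a methyl end. The products are `[CH2:5]=[CH:6]CC#N` and `C[N:3](C)[OH:9]`. I count the changes. H5-O9 forms. H5-C5 breaks. C6-N3 breaks. C5-C6 rises to a double bond. That is my list of bonds to watch.

Now the forecaster's grounds. The forecaster expected the hydrogen to come from a primary carbon and the alkene to be an unactivated terminal one. It reasoned that the cyano group would stay out of conjugation with the new double bond. The forecaster argued that the oxygen would be a good internal base. It reasoned that the hydroxylamine would be a good leaving group. The forecaster concluded that its barrier figure should come from simple eliminations of this class in the gas phase. The forecaster pictured H5 roughly midway between C5 and O9. It assumed that C6-N3 would be stretched but still partly intact. The forecaster concluded that the transition state should sit in the middle of the reaction coordinate.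

I have the forecast. Now I go through the calculation, and I take the geometry to begin with. What kind of path is this? The path runs in one stage. The saddle point has a single imaginary frequency of 1094i cm-1. What moves in that mode? Of the stretching of the three forming and breaking bonds in the imaginary mode, H5-O9 makes up 53%. Of the stretching of the three forming and breaking bonds in the imaginary mode, H5-C5 makes up 46%. Of the stretching of the three forming and breaking bonds in the imaginary mode, C6-N3 makes up 0%.

I take the hydrogen now, on its carbon side. My starting mark is H5-C5 at 1.10 Å at the reactant end of the path. The saddle point has H5-C5 at 1.33 Å at the transition state. The forecast of 1.35 Å for H5-C5 was 0.02 Å too long, which counts as a hit.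

I move to the oxygen side. My mark there comes from the other end of the path: H5-O9 at 0.97 Å at the product end of the path. The optimised saddle point has H5-O9 at 1.27 Å at the transition state. The forecast of 1.25 Å for H5-O9 was 0.02 Å too short, which counts as a hit.

The carbon-nitrogen bond comes next. For it I have C6-N3 at 1.55 Å at the reactant end of the path. In the calculation the saddle point has C6-N3 at 2.11 Å at the transition state.

Lengths alone leave me short, and I want bond orders and charges. Charges are IAO charges and bond orders are Wiberg bond orders in the IAO basis, at B3LYP-D3(BJ)/def2-SVP. At the saddle point I find H5-O9 with a bond order of 0.41 at the transition state, H5-C5 with a bond order of 0.48 and C6-N3 with a bond order of 0.39. The new double bond appears as C5-C6 with a bond order of 1.35.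

For the oxygen I set O9 with a charge of -0.71 e at the reactant end of the path beside O9 with a charge of -0.49 e at the transition state. For the nitrogen I set N3 with a charge of 0.28 e at the reactant end of the path beside N3 with a charge of 0.11 e at the transition state.

How far has each bond come? H5-O9 stands at 48% of its change in bond order. H5-C5 stands at 49% of its change in bond order. C6-N3 stands at 56% of its change in bond order. H5-C5 and H5-O9 are about equally far along at the transition state. The three forming and breaking bonds have made 51% of their change in bond order on average at the transition state. I also note a synchronicity of 0.95 at the transition state. Now the look of the saddle point. The blind forecast that the transition state would be central holds: this is a central transition state.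

One question remains: how high is the climb? The level is ωB97M-V/def2-TZVP//B3LYP-D3(BJ)/def2-SVP in the gas phase and the energies are given in free energy (low modes after Grimme, 1 M), unless something else is named; a barrier is counted from the minimum at the reactant end of the path. The whole step comes out with a reaction energy in free energy (low modes after Grimme, 1 M) between the minima at the two ends of the path at ωB97M-V/def2-TZVP//B3LYP-D3(BJ)/def2-SVP in the gas phase that comes to -3.6 kcal/mol. The climb itself is a 20.6 kcal/mol barrier in free energy (low modes after Grimme, 1 M) above the minimum at the reactant end of the path at ωB97M-V/def2-TZVP//B3LYP-D3(BJ)/def2-SVP in the gas phase. The blind forecast of 27.0 kcal/mol for the barrier in free energy (low modes after Grimme, 1 M) above the minimum at the reactant end of the path at ωB97M-V/def2-TZVP//B3LYP-D3(BJ)/def2-SVP in the gas phase was 6.4 kcal/mol too high.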